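`[H]/[N:6]=[CH:7]\N.O[C:5]1([OH:9])C[CH2:4]1`

Two hydroxyl groups sit on C5, a carbon of the three-membered ring of the cyclopropane `O[C:5]1([OH:9])C[CH2:4]1`. O9 and its hydrogen H9 make up one of these groups; the other hydroxyl group takes no part in the bond changes as drawn. Next to C5 stands C4, a ring methylene carbon with two hydrogens and no substituent, and the third ring carbon is an unlabelled methylene group. The partner is formamidine, `[H]/[N:6]=[CH:7]\N`, in which C7 bears one hydrogen and an amino group and is double-bonded to N6, and N6 bears one hydrogen. The whole step as drawn is `[H]/[N:6]=[CH:7]\N.O[C:5]1([OH:9])C[CH2:4]1>>N[CH:7]([NH2:6])[CH2:4]C[C:5](O)=[O:9]`. By its class are meant the steps of two public data sets, computed anew, that share its pattern of bonds formed, broken and changed in order between the same elements.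

Two bonds form in this step, two break, and two others change order. On the oxygen side, the O9-H9 bond breaks and H9 is taken up by N6, where the N6-H9 bond forms. On the carbon side, the ring bond C4-C5 breaks and the new bond C7-C4 forms. C5-O9 rises to a double bond, and C7-N6 drops to a single bond. At the saddle point, the reacting atoms C7, N6, H9, O9, C5 and C4 form a ring of six atoms.

What is new in the product `N[CH:7]([NH2:6])[CH2:4]C[C:5](=[O:9])O` is an open carbon chain in place of the three-membered ring, with the unlabelled methylene carbon between C4 and C5. C5 now belongs to a carboxylic acid group, with O9 as its carbonyl oxygen, and C7 bears two amino groups, one of them built on N6, along with one hydrogen and the new link to C4.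

On geometries from B3LYP-D3(BJ)/def2-SVP throughout: electronic energies in the gas phase, with barriers from the separated molecules. This step's barrier is 17.0 kcal/mol at B3LYP/def2-SVP and 11.2 kcal/mol at B3LYP-D3(BJ)/def2-SVP: it moves by -5.8 kcal/mol. Over 130 steps of the class, computed alike, that change has a median of -6.7 kcal/mol; its middle eight tenths run from -8.1 kcal/mol to -5.5 kcal/mol: this step lies inside that span. The barrier at B3LYP/def2-SVP with the class's median added came within 1.4 kcal/mol of the barrier at B3LYP-D3(BJ)/def2-SVP in eight of ten or more of these steps: allow for as much on a next step of the class. This step's own sum, 10.3 kcal/mol, misses its barrier at B3LYP-D3(BJ)/def2-SVP by 0.9 kcal/mol: within the allowance; with nothing added the two barriers lie 5.8 kcal/mol apart; this step is one of the 130 steps counted.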